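`C[CH:9](C)[S:4][S@@:5](c1ccccc1Cl)=[O:7]>>C[C:9](C)=[S:4].Clc1ccccc1[S:5][OH:7]`

`COC(=O)c1ccc([S@:5](=[O:7])[S:4][CH:9](C)C)cc1>>COC(=O)c1ccc([S:5][OH:7])cc1.C[C:9](C)=[S:4]`

As drawn, from left to right, either reaction is a syn elimination of a thiosulfinate over five centres, giving a thiocarbonyl compound and a sulfenic acid.

The single change between the two structures is the aryl group on S5: a 2-chlorophenyl group in the 2-chlorophenyl member, a 4-(methoxycarbonyl)phenyl group in the 4-(methoxycarbonyl)phenyl member. Everything else in the two starting molecules is the same. In each thiosulfinate, S5 carries the aryl group, the oxygen O7 and a bond to a second sulfur, S4. S4 is attached to C9, the carbon that holds two methyl groups and the hydrogen H9. In both reactions H9 passes from C9 to O7: the H9-O7 bond forms and the H9-C9 bond breaks. The S4-S5 bond breaks in the same step, C9-S4 rises to a double bond, and S5-O7 drops to a single bond. H9, C9, S4, S5 and O7 make up a ring of five atoms at the transition state.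

The changed group sits directly on S5, one of the two atoms of the breaking S4-S5 bond. In the 2-chlorophenyl member the chlorine stands on the ring carbon next to the one bonded to S5. In the 4-(methoxycarbonyl)phenyl member the ester group stands on the ring carbon opposite that one. C9 and S4 end up in the thiocarbonyl compound, the same in both reactions, with the two methyl groups on C9. S5, O7 and H9 end up in the sulfenic acid, where S5 keeps its aryl group and O7 carries the former H9.

The energies at both levels rest on the geometries optimised at B3LYP-D3(BJ)/def2-SVP; either member's barrier starts from the reactant at its lowest located minimum; electronic energy and the gas phase apply to every barrier here; at 1.0 kcal/mol or less a gap counts as too close to call.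

At M06-2X/def2-TZVP one finds a barrier of 26.3 kcal/mol for the 2-chlorophenyl member and of 27.5 kcal/mol for the 4-(methoxycarbonyl)phenyl member; the gap is 1.2 kcal/mol, and the lower barrier is the 2-chlorophenyl member's.

At ωB97M-V/def2-TZVP the calculation gives 28.3 kcal/mol for the 2-chlorophenyl member and 29.6 kcal/mol for the 4-(methoxycarbonyl)phenyl member: the two lie 1.3 kcal/mol apart, and the 2-chlorophenyl member has the lower barrier.

Between M06-2X/def2-TZVP and ωB97M-V/def2-TZVP the two barriers move by +2.0 kcal/mol (the 2-chlorophenyl member) and +2.1 kcal/mol (the 4-(methoxycarbonyl)phenyl member): the gap (the 4-(methoxycarbonyl)phenyl member's barrier less the 2-chlorophenyl member's) goes from +1.2 kcal/mol to +1.3 kcal/mol and so moves by 0.1 kcal/mol.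

Among 87 counted pairs that 71 reactions of the class form, a barrier's move has a median size of 2.1 kcal/mol, a gap's move one of 0.1 kcal/mol, and eight of ten gaps move by no more than 0.3 kcal/mol; of the 49 pairs with a called gap at M06-2X/def2-TZVP the order is the same at ωB97M-V/def2-TZVP for 47, the other way round for none and too close to call for 2; this pair is among those counted.

When a further pair of the class is taken up, the estimate of the gap at ωB97M-V/def2-TZVP is the gap at M06-2X/def2-TZVP, to within 0.3 kcal/mol in eight cases of ten; against a gap's 0.1 kcal/mol, a barrier's own median move is 2.1 kcal/mol: twice as much or more; none of these numbers says how accurate either level is.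

Here the gap moves by 0.1 kcal/mol, which is within the allowance of 0.3 kcal/mol; the 2-chlorophenyl member has the lower barrier at M06-2X/def2-TZVP and at ωB97M-V/def2-TZVP alike: the order holds.

How often such an estimate holds was counted on some computed cases of the class; for further cases it may hold less often.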